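The reactant `C[S@:8](=[O:9])[S:1][CH2:2]CC#N` carries a methyl group and a doubly bonded oxygen, O9, on the stereogenic sulfur S8, which is joined through S1 to C2; C2 bears H2, a second hydrogen and a cyanomethyl group. The step as drawn is `C[S@:8](=[O:9])[S:1][CH2:2]CC#N>>C[S:8][OH:9].N#CC[CH:2]=[S:1]`. The step drawn here, read from left to right, is a syn elimination of a thiosulfinate over five centres, giving a thiocarbonyl compound and a sulfenic acid. Two molecules stand on the product side. The sulfenic acid `C[S:8][OH:9]` has the methyl group on S8, and S8 is singly bonded to O9, which carries the former H2. The thiocarbonyl compound `N#CC[CH:2]=[S:1]` has C2 doubly bonded to S1, and C2 there carries one hydrogen and the cyanomethyl group. The O9-H2 bond is new: H2 passes from C2 to O9, and the H2-C2 bond is gone. The S1-S8 bond breaks, which parts the reactant into two molecules. C2-S1 rises to a double bond, and S8-O9 drops to a single bond. At the transition state, the reacting atoms H2, O9, S8, S1 and C2 form a ring of five atoms. The energies are electronic, in the gas phase; the two levels differ in how the energy is computed, not in the structures: the geometries are those of B3LYP-D3(BJ)/def2-SVP; reaction energies are differences between the separate, relaxed molecules of the two sides. From B3LYP-D3(BJ)/def2-SVP to ωB97M-V/def2-TZVP this step's reaction energy goes from 21.0 kcal/mol to 23.7 kcal/mol, a shift of +2.7 kcal/mol. Within the class, over 96 counted steps, the shift has its median at +4.5 kcal/mol; +2.8 kcal/mol to +6.2 kcal/mol holds eight of ten; this step, one of those counted, lies under that span. For a further step of this class, the reaction energy at ωB97M-V/def2-TZVP is estimated as the one at B3LYP-D3(BJ)/def2-SVP plus 4.5 kcal/mol, give or take 1.7 kcal/mol, that span's farthest reach from its median; what the margin covers is the shift's spread among the counted steps, not the error of either level. This step by the rule: 21.0 kcal/mol plus 4.5 kcal/mol comes to 25.5 kcal/mol; the calculation at ωB97M-V/def2-TZVP has 23.7 kcal/mol; the two values lie 1.8 kcal/mol apart, outside the margin; taken over unchanged, the value at B3LYP-D3(BJ)/def2-SVP would lie 2.7 kcal/mol from the one at ωB97M-V/def2-TZVP.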